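`c1ccc([C:6]#[N+:2][S-:7])cc1.N#CC[CH:1]=[CH2:8]`

Notes to self, starting from the drawing. A phenyl ring sits directly on C6, and C6 is triple-bonded to N2, which carries the positive charge. S7 hangs on N2 and carries the negative charge. On the alkene, C1 bears a cyanomethyl group, so the cyano group stands one carbon away from the reacting carbon, while C8 is the bare methylene end. The reaction as drawn: `c1ccc([C:6]#[N+:2][S-:7])cc1.N#CC[CH:1]=[CH2:8]>>N#CC[C@H:1]1[S:7][N:2]=[C:6](c2ccccc2)[CH2:8]1`.

As drawn, from left to right, this step is a 1,3-dipolar cycloaddition of a nitrile sulfide to an alkene.

C6-C8 forms and S7-C1 forms. C8-C1 drops to a single bond and C6-N2 drops to a double bond. The product is a five-membered ring holding sulfur, nitrogen and three carbons.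

What would one guess from this alone? The forecaster reasoned that this dipole was a high-energy species and that its cycloadditions should be intrinsically fast. It thought the phenyl group would stabilize the dipole and so raise the barrier. The forecaster judged that the cyanomethyl group would hardly change the frontier orbitals of the alkene. The forecaster expected a negative reaction energy because two pi bonds would be traded for two sigma bonds. It argued that the instability of the dipole should add to the driving force. It assumed that the sulfur-carbon and sulfur-nitrogen bonds of the ring would be of no special strength.

A convention for the numbers: unless the sentence names something else, read every energy as electronic energy at ωB97M-V/def2-TZVP on geometries from B3LYP-D3(BJ)/def2-SVP in the gas phase and every barrier as measured from the separated molecules. The calculation finds a barrier of 7.9 kcal/mol above the separated molecules, in electronic energy at ωB97M-V/def2-TZVP//B3LYP-D3(BJ)/def2-SVP in the gas phase. On the height of this climb, the blind forecast of 13.0 kcal/mol for the barrier in electronic energy above the separated molecules at ωB97M-V/def2-TZVP//B3LYP-D3(BJ)/def2-SVP in the gas phase came out 5.1 kcal/mol too high.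

Now the kinds of energy, one at a time. Zero-point energy enters with a barrier of 8.9 kcal/mol above the separated molecules, in electronic energy with zero-point energy at ωB97M-V/def2-TZVP//B3LYP-D3(BJ)/def2-SVP in the gas phase. Enthalpy comes next, with a barrier of 8.5 kcal/mol above the separated molecules, in enthalpy at ωB97M-V/def2-TZVP//B3LYP-D3(BJ)/def2-SVP in the gas phase.

The free energy of activation is the free energy of the saddle point minus that of the separated molecules, at a stated temperature and standard state. This kind of energy brings a barrier of 20.7 kcal/mol above the separated molecules, in free energy (harmonic, 1 atm) at ωB97M-V/def2-TZVP//B3LYP-D3(BJ)/def2-SVP in the gas phase. Reworking the low modes yields a barrier of 21.9 kcal/mol above the separated molecules, in free energy (low modes after Grimme, 1 atm) at ωB97M-V/def2-TZVP//B3LYP-D3(BJ)/def2-SVP in the gas phase. Under the other standard state the harmonic treatment gives a barrier of 18.8 kcal/mol above the separated molecules, in free energy (harmonic, 1 M) at ωB97M-V/def2-TZVP//B3LYP-D3(BJ)/def2-SVP in the gas phase.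

Next, the geometries stay put and the method changes. Level after level on the same structures (the saddle point and the minima on both sides, from B3LYP-D3(BJ)/def2-SVP), the barrier in electronic energy above the separated molecules in the gas phase reads 3.5 kcal/mol at B3LYP-D3(BJ)/def2-SVP, 8.3 kcal/mol at M06-2X/6-311+G(d,p), 7.7 kcal/mol at M06-2X/6-31G(d), 4.8 kcal/mol at PBE0-D3(BJ)/def2-TZVP and 7.9 kcal/mol at ωB97M-V/def2-TZVP.

Last, where the step leads. The path closes on a reaction energy of -43.0 kcal/mol between the minima at the two ends of the path, in electronic energy at ωB97M-V/def2-TZVP//B3LYP-D3(BJ)/def2-SVP in the gas phase. The two sides show a reaction energy of -53.1 kcal/mol between the separate, relaxed molecules of the two sides, in electronic energy at ωB97M-V/def2-TZVP//B3LYP-D3(BJ)/def2-SVP in the gas phase. The blind forecast of -48.0 kcal/mol for the reaction energy in electronic energy between the separate, relaxed molecules of the two sides at ωB97M-V/def2-TZVP//B3LYP-D3(BJ)/def2-SVP in the gas phase came out 5.1 kcal/mol too high.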